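Read the groups on the atoms at sulfur straight off the drawing: `O=[S:9]1(=O)[CH2:8][CH:5]=[CH:6][C@@H:4]1C1CCC1>>O=[S:9]=O.C1CC(/[CH:4]=[CH:6]\[CH:5]=[CH2:8])C1`. The step drawn here, read from left to right, is a cheletropic loss of sulfur dioxide from a 3-sulfolene to a diene.

What do you have on the left? One molecule, a five-membered ring of S9, C8, C5, C6 and C4, with a double bond between C5 and C6. S9 carries two oxygens, each doubly bound. C8 is a methylene carbon. C4 carries one hydrogen and a cyclobutyl group, and it is a stereocentre as drawn. And on the right? Two molecules: sulfur dioxide, which is S9 with its two oxygens, and an open-chain diene with C8, C5, C6 and C4 in a row and the cyclobutyl group on C4. Which bonds are gone? C8-S9 breaks and C4-S9 breaks. Which are new? No two atoms that were apart on the left are joined on the right: the four carbons of the chain are linked on both sides. The change there lies in the bond orders as drawn: C8-C5 rises to a double bond, C6-C4 rises to a double bond, and C5-C6 drops to a single bond. Across C6-C4, the cyclobutyl group and C5 stand cis as drawn, and C4 is no longer a stereocentre.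

By reaction energy is meant the difference between the separate, relaxed molecules of the two sides; one set of geometries, optimised at B3LYP-D3(BJ)/def2-SVP, serves both levels; all energies are electronic energies in the gas phase. From B3LYP/def2-SVP to B3LYP-D3(BJ)/def2-SVP this step's reaction energy goes from 0.5 kcal/mol to 9.5 kcal/mol; that is a shift of +9.0 kcal/mol. Within the class, over 493 counted steps, shifts run from +6.3 kcal/mol to +10.1 kcal/mol in eight cases of ten, with a median of +7.6 kcal/mol; among those counted, this step lies inside that span. As to a further step of the class, add 7.6 kcal/mol to the value at B3LYP/def2-SVP, and the result estimates its reaction energy at B3LYP-D3(BJ)/def2-SVP, with a margin of 2.5 kcal/mol, as far as that span reaches from the median; the margin tells how well the one level can stand in for the other in this class, not how accurate either is. On this step: 0.5 kcal/mol plus 7.6 kcal/mol gives 8.1 kcal/mol; the value computed at B3LYP-D3(BJ)/def2-SVP is 9.5 kcal/mol; 1.4 kcal/mol apart, inside the margin. On the same geometries the more reliable ωB97M-V/def2-TZVP gives this step a reaction energy of +18.5 kcal/mol.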